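We begin with what the forecaster could see: the drawn structures, the list of bonds that change, the level and the medium. It could see no energy, no length and no bond order from the calculation. So let us put the step on the board just as it saw it: `[O:2]=[CH2:4].[H]/N=C\[CH:5]([NH2:9])[CH2:6]N>>[H]/N=C\[CH:5]=[N:9]\[H].N[CH2:6][CH2:4][OH:2]`. Partner A is `[H]/N=C\[CH:5]([NH2:9])[CH2:6]N`, which bears H9, C5, C6 and N9, and partner B is `[CH2:4]=[O:2]`, which bears O2 and C4. In partner A, C5 carries N9 and C6, and H9 sits on N9. Reading across the arrow, C6-C5 breaks and H9-N9 breaks, while C4-C6 forms and O2-H9 forms. C5-N9 rises to a double bond and C4-O2 drops to a single bond. The atoms H9, N9, C5, C6, C4 and O2 make up a ring of six at the transition state.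

The forecaster reasoned that a carbon has to migrate here rather than a hydrogen, and that carbon cannot bridge two centres cheaply. It expected the amino group on C6 and the imine on C5 to help somewhat. The forecaster judged that these effects would settle the barrier at one definite figure. The forecaster reasoned that the transfer from nitrogen to oxygen would be fairly balanced in a six-membered array. It expected H9 to sit roughly midway, and it guessed a length for H9-N9 and for O2-H9. The forecaster expected the reorganisation of the heavy atoms to be the demanding part. It judged that bond breaking and bond making would balance, and it concluded that the transition state would be central.

Now we go to the saddle point, which the calculation locates with a single imaginary frequency of 447i cm-1. We start with the hydrogen, on its oxygen side, where the optimised structure has O2-H9 at 1.62 Å at the transition state. The forecast of 1.28 Å for O2-H9 is 0.34 Å shorter than the calculated value. On the nitrogen side we write down H9-N9 at 1.02 Å at the reactant end of the path and, next to it, H9-N9 at 1.05 Å at the transition state. The forecast of 1.22 Å for H9-N9 is 0.17 Å longer than the calculated value. For the carbon frame, the board gets C6-C5 at 1.54 Å at the reactant end of the path and C6-C5 at 2.57 Å at the transition state. Beside those goes C4-C6 at 2.19 Å, with C4-C6 at 1.53 Å at the product end of the path.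

Now we ask how high this point stands. Unless something else is named, an energy here is an electronic energy at ωB97M-V/def2-TZVP on geometries from B3LYP-D3(BJ)/def2-SVP in the gas phase, and a barrier is counted from the separated molecules. For the whole reaction the calculation has a reaction energy in electronic energy between the separate, relaxed molecules of the two sides at ωB97M-V/def2-TZVP//B3LYP-D3(BJ)/def2-SVP in the gas phase that comes to 2.3 kcal/mol. As for the cost of reaching the saddle-point shape, the 73.0 kcal/mol of electronic energy to distort partner A, the 8.2 kcal/mol of electronic energy to distort partner B and the electronic interaction energy of -29.8 kcal/mol between them add up to the barrier of 51.4 kcal/mol in electronic energy above the separated molecules at B3LYP-D3(BJ)/def2-SVP in the gas phase. For the height itself the calculation gives a 67.0 kcal/mol barrier in electronic energy above the separated molecules at ωB97M-V/def2-TZVP//B3LYP-D3(BJ)/def2-SVP in the gas phase. The blind forecast of 46.0 kcal/mol for the barrier in electronic energy above the separated molecules at ωB97M-V/def2-TZVP//B3LYP-D3(BJ)/def2-SVP in the gas phase lies 21.0 kcal/mol under the calculated value.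

One question remains on the board: how far has each bond come, and what has moved between the partners? The bond orders are of Wiberg's kind, in the IAO basis and the charges are IAO charges, at B3LYP-D3(BJ)/def2-SVP. On the orbital side, the gap from the HOMO of partner A to the LUMO of partner B at B3LYP-D3(BJ)/def2-SVP, 5.4 eV, is smaller than the gap from the HOMO of partner B to the LUMO of partner A at B3LYP-D3(BJ)/def2-SVP, 7.5 eV. Between the partners, partner A has given up 0.27 e of charge at the transition state, and partner B has taken up 0.27 e of charge at the transition state. Take the carbon frame again: C6-C5 has made 76% of its change in bond order at the transition state, and C4-C6 has made 41% of its change in bond order. Then the hydrogen: O2-H9 has made 14% of its change in bond order, and H9-N9 has made 17% of its change in bond order. Over all four, the four forming and breaking bonds have made 37% of their change in bond order on average. The blind forecast that the transition state would be central does not hold: the transition state is early.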